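In `[NH:4]=[CH2:2].NN[NH:3][C:1](N)=O>>NN[NH:3][CH2:2][NH:4][C:1](N)=O`, hydrogen is all that sits on the two reacting atoms of the imine partner, while the other partner brings a carbonyl oxygen and an amino group on C1 and a chain of two further nitrogens on N3. What is called its class here: steps of two public data sets, computed anew, whose bonds form, break and change in order between the same elements and in the same pattern as this one's.

The imine is methanimine, `[CH2:2]=[NH:4]`: C2 carries two hydrogens, N4 carries one, and a double bond joins the two atoms. The other molecule, `NN[NH:3][C:1](N)=O`, is a urea in which one nitrogen begins a chain of three nitrogens. Its carbonyl carbon C1 holds the oxygen by a double bond, an unsubstituted amino group, and N3. N3 is the chain nitrogen bound to C1; it bears one hydrogen and the middle nitrogen of the chain, which bears one hydrogen and a terminal amino group. Neither molecule carries a formal charge, and neither contains a ring as drawn.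

Two bonds form and one breaks. C2-N3 forms, joining the imine carbon to the chain nitrogen. N4-C1 forms, joining the imine nitrogen to the carbonyl carbon. N3-C1 breaks, parting the chain from the carbonyl carbon. C2-N4 drops to a single bond. At the saddle point, C1, N3, C2 and N4 form a ring of four atoms. Each of N3 and N4 bears one hydrogen on both sides of the arrow, and C2 bears two. New in the product, `NN[NH:3][CH2:2][NH:4][C:1](N)=O`, is a methylene bridge: C2 links N3 and N4, N3 bears the nitrogen chain, and N4 bears the carbonyl carbon with its oxygen and amino group.

Electronic energies in the gas phase, barriers from the separated molecules; both levels on geometries from B3LYP-D3(BJ)/def2-SVP. This step's barrier reads 42.6 kcal/mol at B3LYP/def2-SVP and 37.0 kcal/mol at B3LYP-D3(BJ)/def2-SVP, a move by -5.6 kcal/mol. For that change the class's median is -6.7 kcal/mol over 106 steps computed alike; eight of ten lie between -8.1 kcal/mol and -5.1 kcal/mol; this step lies inside that span. A next step of this class computed alike: its barrier at B3LYP/def2-SVP plus the class's median, give or take 1.6 kcal/mol, is what to expect at B3LYP-D3(BJ)/def2-SVP: it held in eight of ten or more of these steps. This step's own sum, 35.9 kcal/mol, misses its barrier at B3LYP-D3(BJ)/def2-SVP by 1.1 kcal/mol: within the allowance; with nothing added the two barriers lie 5.6 kcal/mol apart; this step is itself among the 106 steps counted.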